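`O=[N+]([O-])[C:4]1=[CH:8][C@H:1](c2ccccc2)[S:6](=O)(=O)[CH2:5]1>>O=[N+]([O-])[C:4](/[CH:8]=[CH:1]\c1ccccc1)=[CH2:5].O=[S:6]=O`

`O=C(C(F)(F)F)[C:4]1=[CH:8][C@H:1](c2ccccc2)[S:6](=O)(=O)[CH2:5]1>>O=C(C(F)(F)F)[C:4](/[CH:8]=[CH:1]\c1ccccc1)=[CH2:5].O=[S:6]=O`

As drawn, from left to right, either reaction is a cheletropic loss of sulfur dioxide from a 3-sulfolene to a diene.

The nitro member and the trifluoroacetyl member share one ring. Each reactant is a five-membered cyclic sulfone made up of S6, C1, C8, C4 and C5, and S6 carries two oxo oxygen atoms. C1 is a stereocentre bearing a hydrogen and a phenyl group, and it is bonded to S6 and to C8. C8 is joined by a double bond to C4, and C5 is a methylene that links C4 to S6.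

The bond changes are common to the two members. Two bonds break, C1-S6 and C5-S6, and both belong to the same sulfur atom. The chain of C1, C8, C4 and C5 stays intact. Along it, C1-C8 rises to a double bond, C4-C5 rises to a double bond, and C8-C4 drops to a single bond.

The one change from member to member is the group on C4: a nitro group, bound through its nitrogen, in the nitro member, and a trifluoroacetyl group, bound through its carbonyl carbon, in the trifluoroacetyl member. C4 holds no bond to S6. It stands next to C5, whose bond to S6 breaks, and C8 lies between it and C1.

Each reaction gives sulfur dioxide, which holds S6 and its two oxygen atoms, and an open-chain diene in which C5 is a terminal methylene, C4 bears the varied group and C1 bears the phenyl group.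

The zero of both barriers is the reactant at its lowest located minimum; two barriers that lie 1.0 kcal/mol or less apart count as too close to call; the numbers compared are electronic energies in the gas phase; both levels use one set of geometries, optimised at B3LYP-D3(BJ)/def2-SVP.

The nitro member's barrier stands at 17.5 kcal/mol and the trifluoroacetyl member's at 19.9 kcal/mol at B3LYP-D3(BJ)/def2-SVP; the gap is 2.4 kcal/mol, and the lower barrier is the nitro member's.

At B3LYP-D3(BJ)/def2-TZVP the barrier is 23.0 kcal/mol for the nitro member and 25.4 kcal/mol for the trifluoroacetyl member: the nitro member has the lower barrier, by 2.4 kcal/mol.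

Between B3LYP-D3(BJ)/def2-SVP and B3LYP-D3(BJ)/def2-TZVP the two barriers move by +5.5 kcal/mol (the nitro member) and +5.5 kcal/mol (the trifluoroacetyl member); the gap, the trifluoroacetyl member's barrier less the nitro member's, stays at +2.4 kcal/mol: unchanged to the tenth.

Across 397 counted pairs of 293 reactions in this class, 5.1 kcal/mol is the median size of a barrier's move and 0.5 kcal/mol that of a gap's; eight of ten gaps move by 1.2 kcal/mol or less; among the 225 pairs with a called gap at B3LYP-D3(BJ)/def2-SVP the order is the same at B3LYP-D3(BJ)/def2-TZVP for 183, the other way round for none and too close to call for 42; this pair is among those counted.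

Should a further pair of this class come up, the gap at B3LYP-D3(BJ)/def2-SVP carries over to B3LYP-D3(BJ)/def2-TZVP as it is, within 1.2 kcal/mol in eight cases of ten; the barriers themselves move at least twice as far: 5.1 kcal/mol in the median against 0.5 kcal/mol; the 1.2 kcal/mol comes from the spread of the gaps' moves and says nothing of the error of either level.

The gap of this pair moves by 0.0 kcal/mol, which lies within the 1.2 kcal/mol that covers eight cases of ten; the pair's order holds: the nitro member has the lower barrier at B3LYP-D3(BJ)/def2-SVP and at B3LYP-D3(BJ)/def2-TZVP.

How often such an estimate holds was counted on some computed cases of the class; for further cases it may hold less often.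

With the geometries unchanged, a better level, ωB97M-V/def2-TZVP, gives barriers of 32.9 kcal/mol for the nitro member and 35.4 kcal/mol for the trifluoroacetyl member.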